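`C/[C:6]([OH:4])=[CH:8]/[CH:1]=O`

The ring of reacting atoms at the saddle point has four members, C1, C8, C6 and O4, and the step that passes through it is `C/[C:6]([OH:4])=[CH:8]/[CH:1]=O>>C[C:6]#[CH:8].O=[CH:1][OH:4]`. The steps of one class all share one pattern of changing bonds between the same elements; in this step a carbon-oxygen bond forms, a carbon-carbon bond breaks, a carbon-oxygen bond breaks and a carbon-carbon double bond becomes a triple bond; the members are steps that start from one molecule, taken from a public data set and computed anew. Membership goes by the changing bonds and by which of them share an atom, not by what else the molecule bears; the largest member has 10 non-hydrogen atoms.

The reactant is an open chain of four carbons and an enol. A methyl group stands at one end of the chain, on C6. C6 also carries a hydroxyl group through O4, and a double bond joins it to C8. C8 bears one hydrogen and a single bond to C1, the carbon of an aldehyde group with its own hydrogen and its doubly bonded oxygen. The double bond is drawn with O4 and C1 on the same side and the methyl group across from C1.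

Four bonds take part. C6-O4 breaks, and C6 loses its hydroxyl group. C1-O4 forms, a new bond between the aldehyde carbon and that same oxygen. C1-C8 breaks, which parts the chain into two molecules. C6-C8 rises to a triple bond. New in the products are the triple bond of propyne, with the methyl group on C6 and one hydrogen on C8, and the hydroxyl group on C1 of formic acid, where O4 now stands beside the hydrogen and the doubly bonded oxygen of the old aldehyde carbon.

In this class one molecule passes through the saddle point; its barriers here are measured from the minimum at the reactant end of the path, at B3LYP-D3(BJ)/def2-SVP, on that level's own geometries and harmonic frequencies, the gas ideal at 1 atm, 298.15 K. Three terms lead from the electronic barrier to the free energy of activation: zero-point energy, thermal enthalpy, and minus the temperature times the entropy, each as a change. For this step the calculation gives 95.8 kcal/mol in electronic energy and 92.1 kcal/mol in free energy: its correction is -3.7 kcal/mol. One molecule keeps its translation and nearly all its rotation: the entropy term alone comes to -0.7 kcal/mol. 78 steps of the class are counted: their median correction is -3.0 kcal/mol, and four of five run from -4.5 kcal/mol to -2.0 kcal/mol; this step's correction lies inside that range. With 3.0 kcal/mol taken off, the electronic barrier met the barrier in free energy within 1.5 kcal/mol in at least four of five counted steps; the same serves for a further step of the class. On this step the rule predicts 92.8 kcal/mol, the calculation finds 92.1 kcal/mol, 0.7 kcal/mol away, inside the margin.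

How often such an estimate holds was counted on some computed cases of the class; for further cases it may hold less often.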